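As drawn, the reactant `[H]/[N:8]=[C:3](\[CH:1]=C)[N:7]=[C:5](N)[NH2:2]` carries a vinyl group on the imine carbon C3, attached through C1. C3 also holds the imine nitrogen N8 and is joined through N7 to C5, a carbon that bears two amino groups. One of these is N2, and H2 is one of its hydrogens. The labelled structure is `[H]/[N:8]=[C:3](/[N:7]=[C:5](N)[NH2:2])[CH:1]=C`. The chain N2, C5, N7, C3, C1 links the hydrogen's nitrogen to the vinyl carbon. With H2 included, these atoms make up a ring of six at the transition state, while N8 stays outside it.

The products are `[H]/[N:2]=[C:5](\N)[N:7]=[C:3]=[NH:8]` and `C=[CH2:1]`. To reach them, C1-H2 forms, N2-H2 breaks and C3-C1 breaks. In the drawing, C5-N2 rises to a double bond, C5-N7 drops to a single bond and C3-N7 rises to a double bond, which leaves C3 doubly bonded to both N7 and N8.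

What would one expect from the structures alone? The forecaster reasoned that cleaving a carbon-carbon single bond is electronically costly and that the two fragments should offer scant compensation. It therefore expected a barrier in the range it associated with thermal fragmentations of this type. On the sequence, the forecaster argued that the nitrogen would give up its hydrogen readily and that C1 should accept it willingly. The carbon-carbon bond, it reasoned, would weaken only once C3 had taken on the character of its product form, so N2-H2 was expected to change before C3-C1. The forecaster assumed an energetically costly step and so expected a late transition state. It also judged that the difference in timing should stay too slight to divide the path, which would then run in one stage.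

Two conventions come before the numbers: what follows is electronic energy at B3LYP-D3(BJ)/def2-SVP in the gas phase wherever nothing else is named, with each barrier counted from the minimum at the reactant end of the path, and bond orders are Wiberg bond orders in the IAO basis.

The place to start is the reactant end of the path, with attention to the distance between H2 and C1 and to the bond from C3 to the vinyl group: at 1% of the stretch of the path in which the bonds change the electronic energy at B3LYP-D3(BJ)/def2-SVP in the gas phase is 33.8 kcal/mol above the minimum at the reactant end of the path, with C1-H2 at 1.84 Å (bond order 0.07), N2-H2 at 1.03 Å (0.83), C3-C1 at 1.73 Å (0.85).

Where is the saddle point? In the calculation, the transition state lies at 39% of the stretch of the path in which the bonds change. Regarding its position, the blind forecast that the transition state would be late does not hold: judged by how far the bond changes have come, the transition state is central. The hydrogen's two bonds can be set side by side there: C1-H2 and N2-H2 are about equally far along at the transition state.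

The top of the path corresponds to a barrier in electronic energy above the minimum at the reactant end of the path at B3LYP-D3(BJ)/def2-SVP in the gas phase that comes to 64.0 kcal/mol. A single-point evaluation on the same geometry yields a barrier in electronic energy above the minimum at the reactant end of the path at ωB97M-V/def2-TZVP//B3LYP-D3(BJ)/def2-SVP in the gas phase that comes to 68.8 kcal/mol. The blind forecast of 45.0 kcal/mol for the barrier in electronic energy above the minimum at the reactant end of the path at B3LYP-D3(BJ)/def2-SVP in the gas phase came out 19.0 kcal/mol too low.

What remains to inspect is the product end, where the question is how much contact the fragments keep across C3-C1 and between N2 and H2: at 97% of the stretch of the path in which the bonds change the electronic energy at B3LYP-D3(BJ)/def2-SVP in the gas phase is 41.0 kcal/mol above the minimum at the reactant end of the path, with C1-H2 at 1.09 Å (bond order 0.87), N2-H2 at 1.87 Å (0.07), C3-C1 at 2.53 Å (0.04).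

As to the number of stages, the blind forecast that the path would run in one stage holds: the path has a single stage. Concerning the order of the two breaking bonds, the forecast that N2-H2 would change before C3-C1 along the path stays open: the calculation does not settle it.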